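We begin with what the forecaster thought first, looking at nothing but this drawing: `Fc1ccc([N:4]=[N+:2]=[N-:6])cc1.C[C:9]#[C:5]c1ccccn1>>C[c:9]1[n:4](-c2ccc(F)cc2)[n:2][n:6][c:5]1-c1ccccn1`.

As drawn, from left to right, this step is a 1,3-dipolar cycloaddition of an azide to an alkyne.

Partner A is `[N-:6]=[N+:2]=[N:4]c1ccc(F)cc1`, which bears N2, N4 and N6, and partner B is `C[C:9]#[C:5]c1ccccn1`, which bears C5 and C9.

Let us walk along the drawing together. Start with partner A: a fluorophenyl ring stands on N4, and the chain runs from N4 through N2 to N6. Partner B has a triple bond between C9 and C5, with a methyl group on C9 and a pyridyl ring on C5. In the product N4 is joined to C9 and N6 to C5, so the atoms N4, N2, N6, C5 and C9 make one five-membered ring.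

The forecaster pictured partner A as a three-atom dipole that would add across the triple bond of partner B. It expected both new bonds to form in a single transition state. The forecaster reasoned, mistakenly, that the terminal nitrogen N6 should be the most nucleophilic end of partner A; in an azide that end is the substituted nitrogen, here N4. It reasoned, also mistakenly, that the pyridyl ring would make C5 the more electrophilic carbon of the triple bond; such an acceptor ring makes the far carbon, C9, the more electrophilic one. In line with its mistaken view of the azide, the forecaster thought that N4 with its fluorophenyl group would be the less reactive end of the dipole. The forecaster assumed that the methyl group on C9 would donate electron density. N6-C5 was therefore expected to be the more advanced contact at the transition state, and N4-C9 was expected to trail it. The transition state itself should lie in the middle of the path, neither early nor late.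

On the climb, the forecaster thought that the methyl group on C9 would make the approach somewhat harder. It expected the pyridyl ring to lower the acceptor orbital of partner B and to help. The forecaster judged that these two effects would partly offset each other in the barrier above the complex of the two partners.

Now we turn to the optimised saddle point and take the contact at C5, where we find N6-C5 measuring 2.18 Å at the transition state. The forecast of 2.15 Å for N6-C5 turned out 0.03 Å too short, which counts as a hit. The contact at C9 comes next, with N4-C9 measuring 2.31 Å. The forecast of 2.30 Å for N4-C9 turned out 0.01 Å too short, which counts as a hit. For scale, the closed ring has N4-C9 measuring 1.37 Å at the product end of the path and N6-C5 measuring 1.37 Å.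

To say how far the bonds have come we need a yardstick: the charges are IAO charges and the bond orders are of Wiberg's kind, in the IAO basis, at B3LYP-D3(BJ)/def2-SVP. The two new contacts carry an N4-C9 bond order of 0.22 at the transition state and an N6-C5 bond order of 0.29. On the side of the partners stand an N4-N2 bond order of 1.42, an N2-N6 bond order of 2.13 and a C9-C5 bond order of 2.42. In terms of progress, N4-C9 has covered 18% of the way to its product bond order, and N6-C5 has covered 22% of the way to its product bond order. On average the two forming bonds stand at 20% of their change in bond order. The blind forecast that the transition state would be central does not hold: this is an early transition state.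

We also ask what charge passes between the two molecules. In the calculation, partner A has taken up 0.04 e of charge at the transition state, and partner B has given up 0.04 e of charge at the transition state.

Now the energies. The setting, unless another is named: electronic energy, B3LYP-D3(BJ)/def2-TZVP//B3LYP-D3(BJ)/def2-SVP, the gas phase, with a barrier measured from the complex of the two partners. Taking the step from end to end, we write down a reaction energy of -59.7 kcal/mol in electronic energy between the minima at the two ends of the path at B3LYP-D3(BJ)/def2-TZVP//B3LYP-D3(BJ)/def2-SVP in the gas phase. The climb to the saddle point is the last entry on the board, and the calculation gives a barrier that comes to 24.8 kcal/mol in electronic energy above the complex of the two partners at B3LYP-D3(BJ)/def2-TZVP//B3LYP-D3(BJ)/def2-SVP in the gas phase. The blind forecast of 27.0 kcal/mol for the barrier in electronic energy above the complex of the two partners at B3LYP-D3(BJ)/def2-TZVP//B3LYP-D3(BJ)/def2-SVP in the gas phase turned out 2.2 kcal/mol too high.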